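`FC(F)(F)c1cccc([N:9]=[N+:2]=[N-:7])c1.O=C1OC(=O)[CH:6]=[CH:8]1`

The case can be read from the azide end. N9 is the nitrogen bonded to the benzene ring, and that ring carries a trifluoromethyl group at the position meta to N9. N2, the central nitrogen of the chain, bears a formal positive charge, and the terminal N7, bonded to N2 alone, bears a formal negative charge. In the other partner, C6 and C8 are joined by a double bond. Each of them holds one hydrogen and is bonded to a carbonyl carbon, so the two alkene carbons carry the same kind of neighbour. The two carbonyl carbons are linked through an oxygen atom, and the ring formed in this way has five members: four carbons and one oxygen.

The reaction as drawn is `FC(F)(F)c1cccc([N:9]=[N+:2]=[N-:7])c1.O=C1OC(=O)[CH:6]=[CH:8]1>>O=C1OC(=O)[C@@H:6]2[N:7]=[N:2][N:9](c3cccc(C(F)(F)F)c3)[C@H:8]12`. As drawn, from left to right, this step is a 1,3-dipolar cycloaddition of an azide to an alkene.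

Two bonds form, N9-C8 and N7-C6. C8-C6 drops to a single bond, and N9-N2 drops to a single bond. The drawn product holds a new ring of five members, three nitrogens in a row and two carbons, fused to the anhydride ring. A drawing gives neither energies nor distances, and it leaves open where the transition state stands and how the two new bonds relate to each other.

By bond order is meant the Wiberg bond order in the IAO basis, by charge the IAO charge. Energies are given in electronic energy at B3LYP-D3(BJ)/def2-SVP in the gas phase and a barrier is counted from the complex of the two partners, unless something else is named. The path has a single stage.

The atoms to watch are N9 and C8 on one side of the forming ring, and N7 and C6 on the other. In the calculation, 3% into the stretch of the path in which the bonds change, the electronic energy at B3LYP-D3(BJ)/def2-SVP in the gas phase stands at 6.8 kcal/mol above the complex of the two partners; N9-C8 is 2.50 Å long (bond order 0.07), N7-C6 is 2.66 Å long (0.05).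

Where does the transition state lie on this path? The transition state lies at 52% of the stretch of the path in which the bonds change. How high does it stand? The calculation gives a barrier that comes to 18.0 kcal/mol in electronic energy above the complex of the two partners at B3LYP-D3(BJ)/def2-SVP in the gas phase. Beside it stands a barrier that comes to 22.1 kcal/mol in electronic energy above the complex of the two partners at ωB97M-V/def2-TZVP//B3LYP-D3(BJ)/def2-SVP in the gas phase.

How far have the forming bonds come at that saddle point? At the transition state the two forming bonds stand, on average, at 40% of their change in bond order; under 40% counts as early and over 60% as late, so it is central; the per cent of the stretch measures something else, the place on the way. Which of the two has come further there? At the transition state, N7-C6 and N9-C8 are about equally far along. Do the two bonds change together or one after the other? Along the path N7-C6 and N9-C8 change together. Where does each of them reach the midpoint of its change? N9-C8 reaches half of its change at 59% of the stretch of the path in which the bonds change, and N7-C6 reaches half of its change at 58% of that stretch.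

The same atoms, N9 and C8, N7 and C6, are the ones to read once more on the far side of the saddle point. 96% into the stretch of the path in which the bonds change, the electronic energy at B3LYP-D3(BJ)/def2-SVP in the gas phase stands at 5.7 kcal/mol below the complex of the two partners; N9-C8 is 1.58 Å long (bond order 0.88), N7-C6 is 1.58 Å long (0.91). The path goes on beyond the point at 96% of that stretch: the energy there is still 9.2 kcal/mol above the minimum at the product end of the path. The calculation finds a -14.9 kcal/mol reaction energy in electronic energy between the minima at the two ends of the path at B3LYP-D3(BJ)/def2-SVP in the gas phase.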